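`CC(C)(C)/[C:5](=[CH:6]/[CH-:7][N+:2](C)=[CH2:8])[CH3:1]`

The bonds to be made and broken are H1-C8 and H1-C1, in this reaction: `CC(C)(C)/[C:5](=[CH:6]/[CH-:7][N+:2](C)=[CH2:8])[CH3:1]>>CC(C)(C)[C:5](/[CH:6]=[CH:7]\[N:2](C)[CH3:8])=[CH2:1]`.

The step drawn here, read from left to right, is a [1,6] shift of hydrogen from a methyl group, cis to the dipole on the far carbon of the vinyl group, to the methylene end of a vinyl azomethine ylide, giving an N-methyl-1-aminodiene.

The left side is one molecule, neutral overall, with formal charges on two neighbouring atoms: a minus on C7 and a plus on N2. C1 is a methyl carbon with three hydrogens, H1 among them. A tert-butyl group sits on C5. C8 is a methylene carbon with two hydrogens, drawn double to N2, and a methyl group sits on N2. H1 starts at one end of a chain of six atoms, C1, C5, C6, C7, N2, C8, and finishes at the other. The right side is again one molecule, now with no formal charge on any atom. H1-C8 forms, which turns C8 into a methyl carbon with three hydrogens, and N2 then bears two methyl groups. H1-C1 breaks, which leaves C1 as a methylene carbon with two hydrogens. C1-C5 rises to a double bond and C6-C7 rises to a double bond, and these two make up the diene. C5-C6 drops to a single bond, and N2-C8 drops to a single bond. In the product, C5 and N2 stand cis across C6-C7 as drawn.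

A single level serves throughout, B3LYP-D3(BJ)/def2-SVP in the gas phase, for geometries and harmonic frequencies too; in this class one molecule becomes another; each reaction energy is the difference between the reactant and the product, each at its lowest located minimum: what the product side has, less what the reactant side has; free energies are for ideal gases at 298.15 K, each species at 1 atm; the entropy term of a correction is minus that temperature times the change of entropy, so a loss of entropy gives it a plus sign. The electronic reaction energy of this step, -20.6 kcal/mol, becomes -19.3 kcal/mol in free energy: the correction amounts to +1.3 kcal/mol. The number of molecules stays the same, so translation and nearly all rotation carry over: the entropy term alone comes to +0.7 kcal/mol; zero-point energy and thermal enthalpy account for the other +0.6 kcal/mol of the correction. Whatever the class, over 17,607 computed steps in which one molecule becomes another, the largest with 26 non-hydrogen atoms, the correction has a median of +0.1 kcal/mol, and four in five lie between -1.6 kcal/mol and +3.1 kcal/mol; for any such step of a class not counted here the rule by the count of molecules lets the electronic reaction energy stand as the estimate; margin 3.0 kcal/mol. Counting this class alone, 127 steps give a median correction of +1.4 kcal/mol, four in five between +0.3 kcal/mol and +2.5 kcal/mol; the step told here stands inside that range. To estimate the reaction energy in free energy of a further step of this class, add 1.4 kcal/mol to its electronic reaction energy and allow a margin of 1.1 kcal/mol (that range's widest reach from the median: at least four in five of the counted corrections are inside that margin); a margin here is on the correction alone, not on the reaction energy's own accuracy; a class whose margin is over half of its median (1.1 kcal/mol on 1.4 kcal/mol) settles the correction's sign in four cases of five and leaves its size between +0.3 kcal/mol and +2.5 kcal/mol: the sign carries over, the amount does not. On this step the rule by the count of molecules adds nothing: -20.6 kcal/mol against -19.3 kcal/mol computed, 1.3 kcal/mol apart, inside the count's margin of 3.0 kcal/mol. The class's rule yields -20.6 kcal/mol plus 1.4 kcal/mol, that is -19.2 kcal/mol, and leaves 0.1 kcal/mol to the computed -19.3 kcal/mol: inside the class's margin of 1.1 kcal/mol; here the class's rule comes nearer.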